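Notes on the bromophenyl diene. The ring of `C[C:9]1=[C:1](c2ccc(Br)cc2)[CH2:8][CH:3]=[CH:5][CH2:10]1` has six atoms. Two of them are saturated: C8 carries H8 and C10 carries H10. C1, right next to C8, bears the bromophenyl group. C9, right next to C10, bears the methyl group. C1 and C9 share one ring double bond and C3 and C5 share the other, so C8 and C10 stand opposite each other in the ring.

The whole step as drawn: `C[C:9]1=[C:1](c2ccc(Br)cc2)[CH2:8][CH:3]=[CH:5][CH2:10]1>>C[c:9]1[c:1](-c2ccc(Br)cc2)[cH:8][cH:3][cH:5][cH:10]1.[H][H]`. As drawn, from left to right, this step is a loss of dihydrogen from a cyclohexa-1,4-diene to an arene. H8-H10 forms, while H8-C8 and C10-H10 break. The methyl and bromophenyl groups stay on the ring in the drawn product, and the two hydrogens leave as one molecule.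

The forecaster pictured the electrons moving in one closed loop, and it expected one smooth stage through a single saddle. It reasoned that aromatization of the ring would roughly balance the cost of making dihydrogen, so the step should be close to thermoneutral and the transition state should sit near the middle of the path. The forecaster judged that the carbon-hydrogen cleavage and the hydrogen-hydrogen formation would be tightly coupled, and it concluded that these changes would be simultaneous. The forecaster reasoned that the barrier would come from having to build a strong hydrogen-hydrogen bond while breaking two carbon-hydrogen bonds that it mistook for strong ones, though both are doubly allylic and so weak for bonds of their kind. It assumed that the methyl and bromophenyl groups would change that barrier only slightly, and it guessed a height from there.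

Now along the path. Note for later: energies are given in electronic energy at B3LYP-D3(BJ)/def2-SVP in the gas phase, unless something else is named, and a barrier is counted from the minimum at the reactant end of the path. And for the bonds, by bond order is meant the Wiberg bond order in the IAO basis, by charge the IAO charge.

The three bonds to watch are H8-H10, H8-C8 and C10-H10. 1% into the stretch of the path in which the bonds change, the electronic energy at B3LYP-D3(BJ)/def2-SVP in the gas phase stands at 19.8 kcal/mol above the minimum at the reactant end of the path; H8-H10 is 1.62 Å long (bond order 0.04), H8-C8 is 1.15 Å long (0.87), C10-H10 is 1.15 Å long (0.86).

Where does the transition state lie on this stretch? The transition state comes at 35% of the stretch of the path in which the bonds change. The blind forecast that the transition state would be central holds: judged by how far the bond changes have come, the transition state is central.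

The climb to it comes out as a 45.2 kcal/mol barrier in electronic energy above the minimum at the reactant end of the path at B3LYP-D3(BJ)/def2-SVP in the gas phase. Beside that stands a 49.2 kcal/mol barrier in electronic energy above the minimum at the reactant end of the path at ωB97M-V/def2-TZVP//B3LYP-D3(BJ)/def2-SVP in the gas phase. On the height, the blind forecast of 44.0 kcal/mol for the barrier in electronic energy above the minimum at the reactant end of the path at B3LYP-D3(BJ)/def2-SVP in the gas phase was 1.2 kcal/mol too low, which counts as a hit.

Do C10-H10 and H8-C8 change together, or one after the other? Along the path C10-H10 and H8-C8 change together. Regarding the sequence of the bond changes, the blind forecast that the two bonds would change together along the path is left without a verdict here. The forecast that the path would run in one stage holds: along the path the bonds change in one stage.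

Back to H8-H10, along with H8-C8 and C10-H10. 73% into the stretch of the path in which the bonds change, the electronic energy at B3LYP-D3(BJ)/def2-SVP in the gas phase stands at 31.2 kcal/mol above the minimum at the reactant end of the path; H8-H10 is 0.78 Å long (bond order 0.86), H8-C8 is 1.90 Å long (0.10), C10-H10 is 1.90 Å long (0.10). The point at 73% of that stretch is not the path's end: its energy stands 33.7 kcal/mol above the minimum at the product end of the path. Across the whole step the calculation finds a reaction energy in electronic energy between the minima at the two ends of the path at B3LYP-D3(BJ)/def2-SVP in the gas phase that comes to -2.5 kcal/mol.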